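What could the forecaster see, and what was hidden from it? It saw the reactant `N/[CH:6]=[C:4](/N)[C@@H:3](O)[CH:5]=O`, the product `N/C(=C/O)[C@H](N)C=O`, and the list of bonds that change. It saw no energy, no distance and no bond order.

What do the drawn structures themselves say? The formyl carbon C5 is attached to C3, the carbon that carries the hydroxyl group. In the product C5 is attached to C6. C3-C5 breaks and C5-C6 forms. C4-C6 drops to a single bond, and C3-C4 rises to a double bond. Nothing is added and nothing leaves. The reacting atoms C3, C4, C6 and C5 form a ring of four atoms at the transition state.

How did the forecast proceed from there? The forecaster pictured the carbonyl carbon bridging both ends of the three-carbon unit at once. It reasoned that the empty orbital on the carbonyl carbon could overlap with both termini. The forecaster thought that the nitrogen lone pairs and the hydroxyl group would stabilise the fragment left behind, and that the carbonyl would take up charge. It expected this to ease the shift. The forecaster argued that parting a carbon-carbon bond would stay costly, since the new bond should not yet compensate for it. The forecaster judged reactant and product to be of comparable stability, and it expected both changing bonds to be stretched beyond a normal single bond. It guessed the forming bond to be slightly the longer of the two. A central transition state was what it expected.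

What has to be known to test this? The geometry comes to mind at once. The bond to be broken starts from a C3-C5 distance of 1.52 Å at the reactant end of the path. At the saddle point the calculation gives C5-C6 at 1.79 Å and C3-C5 at 1.80 Å at the transition state.

How far has each bond changed there? A convention is needed: by bond order is meant the Wiberg bond order in the IAO basis, by charge the IAO charge, at B3LYP-D3(BJ)/def2-SVP. The calculation gives a C5-C6 bond order of 0.63 at the transition state and a C3-C5 bond order of 0.62. As for the course of the path, the path runs in one stage, and on average the two forming and breaking bonds stand at 51% of their change in bond order at the transition state.

How high is the saddle point? A second convention: energies are given in electronic energy at M06-2X/def2-TZVP//B3LYP-D3(BJ)/def2-SVP in the gas phase, unless something else is named, and a barrier is counted from the minimum at the reactant end of the path. The calculation gives a 42.3 kcal/mol barrier in electronic energy above the minimum at the reactant end of the path at M06-2X/def2-TZVP//B3LYP-D3(BJ)/def2-SVP in the gas phase. Between the two ends it gives a reaction energy of 2.8 kcal/mol in electronic energy between the minima at the two ends of the path at M06-2X/def2-TZVP//B3LYP-D3(BJ)/def2-SVP in the gas phase.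

Now the guesses, one at a time. On the forming bond: the blind forecast of 2.20 Å for C5-C6 at the transition state came out 0.41 Å too long. On the breaking bond: the forecast of 2.15 Å for C3-C5 came out 0.35 Å too long. On the place of the saddle point: the blind forecast that the transition state would be central holds: the saddle point is central. On the height: the blind forecast of 36.0 kcal/mol for the barrier in electronic energy above the minimum at the reactant end of the path at M06-2X/def2-TZVP//B3LYP-D3(BJ)/def2-SVP in the gas phase came out 6.3 kcal/mol too low.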